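In `Fc1ccccc1C1([S@H+:9][SiH2-:1])CC1>>Fc1ccccc1C1([S:9][SiH3:1])CC1`, Si1-H9 has to form and S9-H9 has to break. The reactant carries a formal plus on S9 and a formal minus on Si1; the product carries neither. The three-membered carbon ring and the fluorinated benzene ring are drawn alike on both sides. As drawn, from left to right, this step is a shift of a hydrogen from sulfur to silicon in the Lewis adduct of a silylene with a single thiol molecule, the second half of the insertion into the S-H bond, computed in the gas phase.

How high is the saddle point between these two ends? And what has to be fixed before that question has an answer: which energy, counted from where, with which method, in which surroundings? The convention comes in here: energies are given in electronic energy at ωB97M-V/def2-TZVP//B3LYP-D3(BJ)/def2-SVP in the gas phase and a barrier is counted from the reactant at its lowest located minimum, unless something else is named. For this saddle point, the calculation has a barrier of 20.9 kcal/mol at ωB97M-V/def2-TZVP//B3LYP-D3(BJ)/def2-SVP in the gas phase, in electronic energy, above the reactant at its lowest located minimum.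

That number leaves the vibrations out. Once they are counted, what remains of it? With zero-point energy included, the climb comes out as a barrier of 18.5 kcal/mol at ωB97M-V/def2-TZVP//B3LYP-D3(BJ)/def2-SVP in the gas phase, in electronic energy with zero-point energy, above the reactant at its lowest located minimum. Taken as enthalpy, the same saddle point shows a barrier of 18.3 kcal/mol at ωB97M-V/def2-TZVP//B3LYP-D3(BJ)/def2-SVP in the gas phase, in enthalpy, above the reactant at its lowest located minimum. And what happens when free energy is the quantity asked for? The harmonic treatment brings a barrier of 18.9 kcal/mol at ωB97M-V/def2-TZVP//B3LYP-D3(BJ)/def2-SVP in the gas phase, in free energy (harmonic, 1 atm), above the reactant at its lowest located minimum. A separate handling of the low modes brings a barrier of 18.7 kcal/mol at ωB97M-V/def2-TZVP//B3LYP-D3(BJ)/def2-SVP in the gas phase, in free energy (low modes after Grimme, 1 atm), above the reactant at its lowest located minimum.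

One choice remains open within free energy. The standard state of a free energy for a dissolved species is the fixed reference concentration at which each species is counted, in place of a reference pressure. Does that switch touch this step? The harmonic treatment now shows a barrier of 18.9 kcal/mol at ωB97M-V/def2-TZVP//B3LYP-D3(BJ)/def2-SVP in the gas phase, in free energy (harmonic, 1 M), above the reactant at its lowest located minimum. The low-mode treatment shows a barrier of 18.7 kcal/mol at ωB97M-V/def2-TZVP//B3LYP-D3(BJ)/def2-SVP in the gas phase, in free energy (low modes after Grimme, 1 M), above the reactant at its lowest located minimum.

The method still has to be questioned. What do other levels make of the very same structures? Keeping the structures of the saddle point and of the minima on both sides as B3LYP-D3(BJ)/def2-SVP gave them, the barrier in electronic energy above the reactant at its lowest located minimum in the gas phase is 16.3 kcal/mol at B3LYP-D3(BJ)/def2-SVP, 17.8 kcal/mol at B3LYP/6-31G(d), 18.3 kcal/mol at B3LYP-D3(BJ)/6-31G(d), 18.9 kcal/mol at M06-2X/6-311+G(d,p) and 20.9 kcal/mol at ωB97M-V/def2-TZVP. How large is each departure from the geometry's own level? One comparison runs as follows: from B3LYP-D3(BJ)/def2-SVP to B3LYP/6-31G(d)//B3LYP-D3(BJ)/def2-SVP the barrier, counted from the reactant at its lowest located minimum, rises by 1.5 kcal/mol; both barriers are in electronic energy in the gas phase. A second runs the same way: from B3LYP-D3(BJ)/def2-SVP to B3LYP-D3(BJ)/6-31G(d)//B3LYP-D3(BJ)/def2-SVP the barrier, counted from the reactant at its lowest located minimum, rises by 2.0 kcal/mol; both barriers are in electronic energy in the gas phase. A third completes the check: from B3LYP-D3(BJ)/def2-SVP to M06-2X/6-311+G(d,p)//B3LYP-D3(BJ)/def2-SVP the barrier, counted from the reactant at its lowest located minimum, rises by 2.6 kcal/mol; both barriers are in electronic energy in the gas phase.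

What about the surroundings, so far left empty? Two continuum treatments of one solvent come up for inspection: going from the gas phase to a conductor-like polarizable continuum model of acetonitrile at B3LYP-D3(BJ)/def2-SVP, in electronic energy, raises the barrier, counted from the reactant at its lowest located minimum, by 3.6 kcal/mol, and going from the gas phase to the SMD (solvation model based on density) continuum model of acetonitrile at B3LYP-D3(BJ)/def2-SVP, in electronic energy, raises the barrier, counted from the reactant at its lowest located minimum, by 3.3 kcal/mol. The same two treatments of a second solvent remain to be checked: going from the gas phase to a conductor-like polarizable continuum model of toluene at B3LYP-D3(BJ)/def2-SVP, in electronic energy, raises the barrier, counted from the reactant at its lowest located minimum, by 2.0 kcal/mol, and going from the gas phase to the SMD (solvation model based on density) continuum model of toluene at B3LYP-D3(BJ)/def2-SVP, in electronic energy, raises the barrier, counted from the reactant at its lowest located minimum, by 1.4 kcal/mol.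

Where does the step lead? The step has a reaction energy of -48.1 kcal/mol at B3LYP-D3(BJ)/def2-SVP in the gas phase, in electronic energy, between the minima at the two ends of the path. It shows a reaction energy of -49.2 kcal/mol at ωB97M-V/def2-TZVP//B3LYP-D3(BJ)/def2-SVP in the gas phase, in electronic energy, between the minima at the two ends of the path.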